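`Cl[C:1]#[N+:2][N-:4]c1ccccc1.CCOC[C:5]#[CH:8]`

Groups first, straight off the drawing. Chlorine sits on C1 and a phenyl ring sits on N4 of one molecule; the other molecule has a hydrogen on C8 and, on C5, a methylene carbon joined through an ether oxygen to an ethyl group. The whole step as drawn: `Cl[C:1]#[N+:2][N-:4]c1ccccc1.CCOC[C:5]#[CH:8]>>CCOC[c:5]1[c:1](Cl)[n:2][n:4](-c2ccccc2)[cH:8]1`.

As drawn, from left to right, this step is a 1,3-dipolar cycloaddition of a nitrile imine to an alkyne.

The chlorine-bearing molecule is the nitrile imine, a chain of C1, N2 and N4. C1 is triple-bonded to N2, N2 is singly bonded to N4, and formal charges are drawn on the chain: plus on N2, minus on N4. Its partner is a terminal alkyne, with C5 triple-bonded to C8.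

The right-hand side is one neutral molecule, a pyrazole: a five-membered ring with two adjacent nitrogens. Two bonds form. C1-C5 is a new bond, joining the carbon that bears chlorine to the alkyne carbon that bears the ether side chain. N4-C8 is a new bond, joining the nitrogen that bears phenyl to the alkyne carbon that bears hydrogen. In the product, chlorine and the side chain therefore stand on neighbouring ring carbons. No bond breaks as drawn. C1-N2 and C5-C8, both triple on the left of the arrow, stand as ring bonds on the right, and the product carries neither of the two formal charges.

Electronic energies in the gas phase are used throughout; both levels are run on one set of geometries, from B3LYP-D3(BJ)/def2-SVP; each reaction energy is taken between the separate, relaxed molecules of the two sides.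

This step's reaction energy reads -107.7 kcal/mol at B3LYP/def2-SVP and -115.1 kcal/mol at B3LYP-D3(BJ)/def2-SVP; the shift is -7.4 kcal/mol.

For this class (384 counted steps), the median shift is -7.7 kcal/mol and eight of ten fall between -9.7 kcal/mol and -5.3 kcal/mol; this step, one of those counted, lies inside that span.

On a further step of the class, its reaction energy at B3LYP/def2-SVP less 7.7 kcal/mol stands for the one at B3LYP-D3(BJ)/def2-SVP, usually to within 2.4 kcal/mol, that span's farthest reach from its median; that margin is on the change of level alone.

For this step the rule yields -107.7 kcal/mol less 7.7 kcal/mol, that is -115.4 kcal/mol, where B3LYP-D3(BJ)/def2-SVP gives -115.1 kcal/mol; the two values lie 0.3 kcal/mol apart, inside the margin.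

How often such an estimate holds was counted on some computed cases of the class; for further cases it may hold less often.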